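The question is how the step `[H]/N=[C:6](/C)[CH2:8][N:4]=[O:7]>>[H]/N=[C:6](/C)[N+:4]([O-:7])=[CH2:8]` runs: which bonds change, how high its barrier stands, and where its transition state lies.

In the reactant, `[H]/N=[C:6](/C)[CH2:8][N:4]=[O:7]`, C6 is an imine carbon. It carries a methyl group and the imine nitrogen with its hydrogen, and it is joined to the methylene carbon C8. C8 carries the nitroso group, in which N4 is doubly bonded to O7. Neither side has a ring as drawn. In the product, `[H]/N=[C:6](/C)[N+:4](=[CH2:8])[O-:7]`, the imine double bond is still drawn and the methyl group still sits on C6, but C6 now sits on N4. N4 bears a positive formal charge, O7 a negative one, and C8 has become a methylene end doubly bonded to N4. Comparing the two sides, C6 moves from C8 to N4. The C6-N4 bond forms and C8-C6 breaks, while C8-N4 rises to a double bond and N4-O7 drops to a single bond.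

From these structures the forecaster pictured a bridged arrangement of three centres, with C6 partly bonded to C8 and to N4 at once. The forecaster reasoned that such a migration would be intrinsically costly. It argued that the nitroso nitrogen would be a weak nucleophile toward a neutral imine carbon. The imine nitrogen on C6 was thought to help by letting C6 accept bonding from N4 before the old bond had gone. The forecaster judged the barrier from this balance of cost and help. On the sequence, the forecaster expected the lone pair on N4 to engage C6 while C8-C6 would still be intact. The new C6-N4 contact should therefore develop ahead of the cleavage of C8-C6. The forecaster concluded that the transition state would be central, since the step should run moderately downhill and the bridged structure should lie between the two ends in geometry. The path should run in a single continuous stage through one transition state, with no hidden intermediate.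

Now the path itself, followed from the reactant end. The level is B3LYP-D3(BJ)/def2-SVP in the gas phase and the energies are given in electronic energy, unless something else is named; a barrier is counted from the minimum at the reactant end of the path. By bond order is meant the Wiberg bond order in the IAO basis, by charge the IAO charge. Two bonds carry the migration, so those are the ones to watch: the contact between C6 and N4, and the bond between C8 and C6. How do they stand on the way up? 27% into the stretch of the path in which the bonds change, the electronic energy at B3LYP-D3(BJ)/def2-SVP in the gas phase stands at 32.3 kcal/mol above the minimum at the reactant end of the path; C6-N4 is 2.07 Å long (bond order 0.15), C8-C6 is 1.93 Å long (0.63).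

Where does the transition state lie? The transition state comes at 45% of the stretch of the path in which the bonds change. On the position of the saddle point, the blind forecast that the transition state would be central holds: judged by how far the bond changes have come, the transition state is central. What do the two bonds look like there? 45% into the stretch of the path in which the bonds change, the electronic energy at B3LYP-D3(BJ)/def2-SVP in the gas phase stands at 41.3 kcal/mol above the minimum at the reactant end of the path; C6-N4 is 1.95 Å long (bond order 0.34), C8-C6 is 2.10 Å long (0.37). The height of this saddle point is a barrier in electronic energy above the minimum at the reactant end of the path at B3LYP-D3(BJ)/def2-SVP in the gas phase that comes to 41.3 kcal/mol. Beside it stands a barrier in electronic energy above the minimum at the reactant end of the path at ωB97M-V/def2-TZVP//B3LYP-D3(BJ)/def2-SVP in the gas phase that comes to 46.5 kcal/mol. The blind forecast of 44.0 kcal/mol for the barrier in electronic energy above the minimum at the reactant end of the path at B3LYP-D3(BJ)/def2-SVP in the gas phase came out 2.7 kcal/mol too high.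

Do the two bonds change at one pace? At the transition state, C8-C6 is further along than C6-N4. Along the stretch as a whole, C8-C6 is half changed at 38% of the stretch of the path in which the bonds change, and C6-N4 is half changed at 54% of that stretch. As to the sequence, the blind forecast that C6-N4 would change before C8-C6 along the path has the numbers leaning against it: they put C8-C6 ahead, though not by enough on every measure for a firm call. For the profile as a whole, the forecast that the path would run in one stage holds: the path has a single stage.

What remains is the far side of the saddle point, with the same two bonds in view. There, 76% into the stretch of the path in which the bonds change, the electronic energy at B3LYP-D3(BJ)/def2-SVP in the gas phase stands at 21.2 kcal/mol above the minimum at the reactant end of the path; C6-N4 is 1.74 Å long (bond order 0.65), C8-C6 is 2.29 Å long (0.06). At 76% of that stretch the path is not yet at its end: the energy there lies 27.5 kcal/mol above the minimum at the product end of the path. Overall the calculation gives a reaction energy in electronic energy between the minima at the two ends of the path at B3LYP-D3(BJ)/def2-SVP in the gas phase that comes to -6.3 kcal/mol.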